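How high is the barrier for this turn? We start with the molecule on the board: `c1(S(=O)(N2C[CH2:2][N:3]([C@@H:6](C2)CC(=O)N2CCCCC2)[C:1](=[O:4])[c:5]2ccc(C3=NCCN3C)c[cH:7]2)=O)cc2ccc(cc2s1)Cl`. The motion is a rotation around the bond from carbon to nitrogen of a tertiary amide. C1 carries O4, bonds to C5 of a benzene ring, and bonds to N3. N3 belongs to a six-membered ring that holds a second nitrogen, and that second nitrogen bears a sulfonyl group leading to a chlorinated benzothiophene. C2 and C6 are the ring carbons on N3: C2 is a plain methylene, while C6 carries a side arm that ends in a piperidine amide. Opposite C5 on the benzene ring sits a methylated imidazoline ring. The neural network potential OrbMol v2 yielded energies and geometries. The drawing leaves several things open, and we write them down. Which ring carbon faces O4 at each end of the motion? Does C1-N3 stretch on the way up? Does N3 fold, and does C1-O4 respond? What does the benzene ring do meanwhile? We take the ring carbons first. At the outset C6 stands on the side of O4, and at the finish C2 does. At the top both groups on N3 lean toward O4, one on each face of the carbonyl plane. At the outset the dihedral angle O4-C1-N3-C2 is about 175°, at the top 67°, at the finish about 0°. The torsion angle O4-C1-N3-C6 is about -15° at the outset, -65° at the top and about -155° at the finish. Now we go through the remaining questions in order. C1-N3 moves from 1.37 Å at the outset to 1.43 Å at the top and to 1.37 Å at the finish. The angle sum at N3 moves from 360° through about 340° at the top to 355°. C1-O4 moves from 1.22 Å through 1.21 Å at the top to 1.22 Å. The group joined through C5-C1 turns as well. At the outset the departure from flat about C5-C1 is about 50°, at the top about 5°, at the finish about 65°. The potential was trained to match ωB97M-V/def2-TZVPD. With the shapes on the board, we turn to the energies. Barriers start from the starting minimum, as gas-phase electronic energy. We read a climb of 15.1 kcal/mol to the saddle point. One initial conformer stands behind the barrier. From the far side we note a barrier of 11.9 kcal/mol for the way back. The second minimum sits 3.2 kcal/mol above the first. Only one of the two paths over the top was calculated.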